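`[CH2:9]=[CH2:5].NC(=O)/[C:1](=[N:3]/[H])[OH:7]`

Keep your eye on one ring of six atoms today: C9, C5, O7, C1, N3 and H3. Follow it round and you go from H3 to N3, from N3 to C1, from C1 to O7, from O7 to C5, from C5 to C9, and from C9 back to H3. Every bond that changes in this reaction lies on that ring.

The reaction as drawn runs `[CH2:9]=[CH2:5].NC(=O)/[C:1](=[N:3]/[H])[OH:7]>>NC(=O)[C:1]#[N:3].[CH3:9][CH2:5][OH:7]`. On the left you have ethene, with C5 and C9 as its two carbons, and a partner in which C1 carries the hydroxyl oxygen O7, the doubly bonded nitrogen N3 with its hydrogen H3, and an amide group. On the right the same amide group stands next to a cyano group made of C1 and N3, and you have ethanol, with the former H3 on C9 and O7 on C5.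

Read the changes off the drawing: C9-H3 forms, C5-O7 forms, H3-N3 breaks, O7-C1 breaks, C1-N3 rises to a triple bond, and C5-C9 drops to a single bond. H3 passes from N3 to C9, and O7 passes from C1 to C5.

What do you want to know about a change like this? In how many stages do these bonds change? Where on the path does the transition state lie? Which bonds have come further than others once you stand there? And how high is the climb?

Two conventions for the walk. What follows is electronic energy at B3LYP-D3(BJ)/def2-SVP in the gas phase wherever nothing else is named, with each barrier counted from the complex of the two partners. By bond order is meant the Wiberg bond order in the IAO basis, by charge the IAO charge.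

How many stages, then? Along the path the bonds change in one stage.

Where does the transition state lie? The transition state lies at 28% of the stretch of the path in which the bonds change, and judged by how far the bond changes have come, the transition state is central.

Stop at that point and look at H3 between N3 and C9, and at O7 between C1 and C5. The calculation finds that at 28% of the stretch of the path in which the bonds change the electronic energy at B3LYP-D3(BJ)/def2-SVP in the gas phase is 65.6 kcal/mol above the complex of the two partners, with C9-H3 at 1.26 Å (bond order 0.57), C5-O7 at 1.85 Å (0.49), H3-N3 at 1.48 Å (0.31), O7-C1 at 1.48 Å (0.80).

Which bonds have come further at this point? At the transition state, C9-H3 is further along than O7-C1, and at the transition state, H3-N3 is further along than O7-C1.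

How high is the climb? For its height, the calculation gives a barrier in electronic energy above the complex of the two partners at B3LYP-D3(BJ)/def2-SVP in the gas phase that comes to 65.6 kcal/mol. Beside it stands a barrier in electronic energy above the complex of the two partners at ωB97M-V/def2-TZVP//B3LYP-D3(BJ)/def2-SVP in the gas phase that comes to 70.0 kcal/mol.

Now walk on along the path and keep watching the same four bonds, O7-C1 above all. In the calculation, at 76% of the stretch of the path in which the bonds change the electronic energy at B3LYP-D3(BJ)/def2-SVP in the gas phase is 32.5 kcal/mol above the complex of the two partners, with C9-H3 at 1.09 Å (bond order 0.91), C5-O7 at 1.44 Å (0.94), H3-N3 at 1.97 Å (0.04), O7-C1 at 1.91 Å (0.23). At 76% of that stretch the path is not yet at its end: the energy there lies 25.1 kcal/mol above the minimum at the product end of the path. The reaction as a whole carries a reaction energy in electronic energy between the minima at the two ends of the path at B3LYP-D3(BJ)/def2-SVP in the gas phase that comes to 7.4 kcal/mol.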